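Consider the rearrangement `O=[CH:7][O:3][C@H:4]1C[O:6]1>>O=[CH:7][O:6]C[CH:4]=[O:3]`, in which a formate ester on an epoxide carbon gives a formate ester next to an aldehyde. The saddle point and the energies at ωB97X-D3/def2-TZVP are those of the data set of Grambow, Pattanaik and Green: enthalpies in the gas phase, each side as the set optimised it. The set checked that the motion of the imaginary mode fits the bonds that change and reports no path followed down from the saddle point. Bond orders (Wiberg, IAO basis) and IAO charges are ours, at B3LYP-D3(BJ)/def2-SVP on the set's geometries, as is any energy named at that level. The set lists the step the other way round, so the barrier at the set's level is counted from the set's energies of the saddle point and of the side told here as the reactant. How high is the barrier above the reactant, and where does the transition state stand between the two sides?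

Which bonds change? In the reactant the formyl carbon C7 is bonded to O3, and O3 to the ring carbon C4, which shares a three-membered ring with O6 and a methylene group. In the product C7 sits on O6, and C4 is an aldehyde carbon. So C4-O6 breaks, O3-C7 breaks, O6-C7 forms, and O3-C4 rises to a double bond.

What shape does the saddle point have? The reacting atoms C4, O3, C7 and O6 form a ring of four atoms, with the formyl carbon held between the two oxygens. The optimised structure has C4-O6 at 1.70 Å and O3-C7 at 1.77 Å and O6-C7 at 1.74 Å at the transition state.

How does that compare with the reactant? There the calculation finds a C4-O6 distance of 1.38 Å in the reactant and an O3-C7 distance of 1.34 Å.

How far has each bond come? In shares of bond order, C4-O6 has made 47% of its change in bond order at the transition state, and O3-C7 has made 60% of its change in bond order. For the new bond, O6-C7 has made 45% of its change in bond order. Across the set, on average the three forming and breaking bonds stand at 50% of their change in bond order.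

What has become of the bond between O3 and C4? The saddle point shows an O3-C4 bond order of 1.33.

Where, then, does the saddle point stand? By these shares, the saddle point is central.

How high is the climb? The computed result is a 41.0 kcal/mol barrier above the reactant.

What does the step give back? The two sides differ by a reaction energy of -20.9 kcal/mol.

And the back reaction? It meets a reverse barrier above the product that comes to 62.0 kcal/mol.

Answer: a barrier of 41.0 kcal/mol above the reactant at ωB97X-D3/def2-TZVP; a central transition state.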